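Whoever forecasts this step blind sees the drawn structures, the bonds that change, the level and the medium, and no number of the calculation: no energy, no length, no bond order. The reaction as drawn is `CNC(=O)[C:1]([CH2:9][CH2:7][CH:2]=[CH2:5])=[CH2:6]>>CNC(=O)[C:1](=[CH2:9])[CH2:6][CH2:5][CH:2]=[CH2:7]`.

As drawn, from left to right, this step is a Cope rearrangement.

In the reactant, C1 carries the amide group, whose nitrogen bears a methyl group. C1 also carries a methylene end, C6, and a two-carbon link, C9 and C7, that leads on to the vinyl unit of C2 and C5. The drawing has C5-C6 forming and C7-C9 breaking, while C5-C2 and C1-C6 drop to single bonds and C2-C7 and C9-C1 rise to double bonds. Both sides have the same constitution. The atoms C1, C6, C5, C2, C7 and C9 form a ring of six atoms at the transition state, and its shape is a boat.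

The forecaster reasoned that the two sides were one molecule, so the step should be thermoneutral. The forecaster expected a mirror plane through C1 and C2 at the transition state, and it reasoned that the forming and breaking bonds would be equal in length. A transition state central along the path should come with that symmetry. The forecaster mistakenly thought that a conjugating amide group on C1 would favour a looser, more allyl-like transition state, though such a group on the middle carbon of an allyl unit favours a tighter, more diyl-like one; from that mistaken premise it expected both partial bonds to be somewhat longer than in the unsubstituted parent. The boat geometry should add slightly to that supposed looseness. The forecaster judged that the amide group would lower the barrier only modestly. It expected the boat to add a further cost through eclipsing and through repulsion between C1 and C2.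

For the energies that follow, barriers are counted from the reactant at its lowest located minimum; unless something else is named they are given in electronic energy with zero-point energy, in the gas phase, at ωB97M-V/def2-TZVP//B3LYP-D3(BJ)/def2-SVP. The calculation gives a reaction energy of 0.0 kcal/mol in electronic energy with zero-point energy between the separate, relaxed molecules of the two sides at ωB97M-V/def2-TZVP//B3LYP-D3(BJ)/def2-SVP in the gas phase. For the climb itself it gives a 44.9 kcal/mol barrier in electronic energy with zero-point energy above the reactant at its lowest located minimum at ωB97M-V/def2-TZVP//B3LYP-D3(BJ)/def2-SVP in the gas phase. The blind forecast of 40.0 kcal/mol for the barrier in electronic energy with zero-point energy above the reactant at its lowest located minimum at ωB97M-V/def2-TZVP//B3LYP-D3(BJ)/def2-SVP in the gas phase was 4.9 kcal/mol too low.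

The saddle point has a single imaginary frequency of 512i cm-1, and the path runs in one stage. Of the stretching of the two forming and breaking bonds in the imaginary mode, C5-C6 makes up 51%. Two reference lengths come from the ends of the path: C7-C9 at 1.55 Å at the reactant end of the path and C5-C6 at 1.55 Å at the product end of the path. The optimised structure has C5-C6 at 2.19 Å at the transition state. The forecast of 2.15 Å for C5-C6 was 0.04 Å too short, which counts as a hit. For the bond that breaks, the same structure has C7-C9 at 2.19 Å. The forecast of 2.15 Å for C7-C9 was 0.04 Å too short, which counts as a hit.

The electronic side of the ring comes next, and by bond order is meant the Wiberg bond order in the IAO basis, by charge the IAO charge, at B3LYP-D3(BJ)/def2-SVP. The two bonds in question carry a C5-C6 bond order of 0.42 at the transition state and a C7-C9 bond order of 0.41. Around C2 the ring shows a C2-C7 bond order of 1.47 and a C5-C2 bond order of 1.46. Around C1 it shows a C9-C1 bond order of 1.43 and a C1-C6 bond order of 1.43. As for progress, C5-C6 has made 43% of its change in bond order, and C7-C9 has made 58% of its change in bond order. The two forming and breaking bonds have made 50% of their change in bond order on average, with a synchronicity of 0.85 at the transition state. The blind forecast that the transition state would be central holds: the saddle point is central.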